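The reactant `CC#C[CH:7]=[O:5]` is a chain of four carbons that closes in an aldehyde group. A methyl group sits on one carbon of the triple bond, and the aldehyde carbon C7 sits on the other. C7 carries the hydrogen H7 and is doubly bonded to the oxygen O5. In the labels of channel 1 the same molecule reads `O=[CH:7][C:9]#[C:6][CH3:3]`: the methyl carbon is C3, one of its hydrogens is H3, and the two carbons of the triple bond are C6 and C9.

Two channels are told here, and C7-H7 breaks in each. In channel 2, `CC#C[CH:7]=[O:5]>>C[C+]=C=[C-:7][OH:5]`, O5-H7 forms, so H7 sits on the neighbouring oxygen in the product, and the reacting atoms C7, O5 and H7 form a ring of three atoms at the transition state. The product is one molecule, drawn with a positive formal charge on the carbon next to the methyl group and a negative one on C7. In channel 1, `O=[CH:7][C:9]#[C:6][CH3:3]>>O=[C:7]=[C:9]=[C:6]=[CH2:3].[H][H]`, C3-H3 breaks as well and H3-H7 forms. The product side holds dihydrogen beside a chain of cumulated double bonds that closes in the oxygen. The reacting atoms H3, C3, C6, C9, C7 and H7 form a ring of six atoms at the transition state.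

The forecaster reasoned that the contest would be decided by the second partner of H7 and by the shape required at the transition state. It reasoned that H3 and H7 sit at opposite sides of a rigid linear triple bond, which would have to bend for the two hydrogens to meet. The forecaster thought that the methyl hydrogen is strongly bound and would get no help from the oxygen. Stretching two bonds while bending the alkyne should, in the forecaster's view, push the saddle point of channel 1 up. The forecaster judged that the tight three-membered arrangement of channel 2 would be costly too, but that its product would be stabilised by the adjacent triple bond and by the lone pairs of the hydroxyl oxygen. It expected that stabilisation to be felt at the transition state. The forecaster expected that channel 2 would have the lower barrier.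

On the convention for the energies: what follows is electronic energy at ωB97X-D3/def2-TZVP in the gas phase wherever nothing else is named, with each barrier counted from the reactant as the data set optimised it. The energies at ωB97X-D3/def2-TZVP are those of the data set of Grambow, Pattanaik and Green; the set checked for each saddle point that the motion of the imaginary mode fits the bonds that change and reports no path followed down from any of them; bond orders, charges and any energy named at B3LYP-D3(BJ)/def2-SVP are ours, on the data set's geometries. On the two barriers: the blind forecast that channel 2 would have the lower barrier does not hold: the barrier in electronic energy at ωB97X-D3/def2-TZVP in the gas phase (above the reactant as the data set optimised it) on channel 2, 82.2 kcal/mol, is higher than that on channel 1, 76.2 kcal/mol. As for the size of the gap, the blind forecast of 6.0 kcal/mol for the gap by which channel 2 would lie below the other, both barriers taken in electronic energy at ωB97X-D3/def2-TZVP in the gas phase (above the reactant as the data set optimised it), came out 12.0 kcal/mol too large.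

Now each saddle point in turn. The optimised structure of channel 2 has O5-H7 at 1.18 Å and C7-H7 at 1.24 Å at the transition state of channel 2. For how far each bond has changed, the bond orders are of Wiberg's kind, in the IAO basis, at B3LYP-D3(BJ)/def2-SVP on the data set's geometries. On this scale O5-H7 stands at 35% of its change in bond order at the transition state of channel 2, and C7-H7 stands at 45% of its change in bond order. The six-membered arrangement shows H3-H7 at 0.94 Å and C3-H3 at 1.57 Å and C7-H7 at 1.53 Å at the transition state of channel 1. For the new bond between the two hydrogens, H3-H7 stands at 53% of its change in bond order. For the two bonds that break, C3-H3 stands at 63% of its change in bond order, and C7-H7 stands at 60% of its change in bond order. Set side by side, at the transition state of channel 1, C3-H3 and C7-H7 are about equally far along. In length, C3-H3 at the transition state of channel 1, 1.57 Å, is longer than C7-H7, 1.53 Å. On the position of the two saddle points, the transition state is central in both channels.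

The product sides can be compared as well: the reaction energy in electronic energy at ωB97X-D3/def2-TZVP in the gas phase (between the two sides as the data set optimised them) on channel 1, 39.5 kcal/mol, is lower than that on channel 2, 46.5 kcal/mol.

From the common reactant, the barrier in electronic energy at ωB97X-D3/def2-TZVP in the gas phase (above the reactant as the data set optimised it) of channel 2 lies 6.0 kcal/mol above that of channel 1. No winner is named among these channels: the data set holds further channels from this reactant that are not told here.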